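`C[B:5](C)[C@H:9]1[CH:2]=[CH:7][CH:3]=[C:1]1Br>>C[B:5](C)[C@@H:2]1[CH:9]=[C:1](Br)[CH:3]=[CH:7]1`

`C[B:5](C)[C@@H:9]1[CH:2]=[CH:7][CH:3]=[C:1]1C(F)F>>C[B:5](C)[C@H:2]1[CH:9]=[C:1](C(F)F)[CH:3]=[CH:7]1`

As drawn, from left to right, either reaction is a [1,5]-sigmatropic shift of a boryl group around a cyclopentadiene ring.

The single change between the two structures is the group on C1: a bromine atom in the bromo member, a difluoromethyl group in the difluoromethyl member. Each reactant is a ring of five carbon atoms with two ring double bonds and a dimethylboryl group on its one saturated ring carbon. That carbon is C9, which carries one hydrogen and boron atom B5 with its two methyl groups. From C9 the ring runs through C2, C7, C3 and C1 and closes back on C9, with double bonds between C2 and C7 and between C3 and C1. In both members B5-C2 forms and B5-C9 breaks, and C2 is a ring neighbour of C9. In the same step C9-C1 rises to a double bond and C7-C3 rises to a double bond, while C2-C7 drops to a single bond and C3-C1 drops to a single bond. The changed group is bonded to C1, a carbon that has no bond to boron in either drawing. C1 is next to C9, the carbon whose bond to boron breaks, and C9 stands between C1 and C2. Each product is an isomer of its reactant, a cyclopentadiene ring with boron on C2.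

At 1.0 kcal/mol or less a gap counts as too close to call; both members' barriers are counted from the reactant at its lowest located minimum; the numbers compared are barriers at B3LYP-D3(BJ)/def2-SVP in the gas phase; the geometries come from B3LYP-D3(BJ)/def2-SVP for both kinds of energy, the harmonic frequencies from the same level; for the free energies every molecule counts as an ideal gas at 1 atm and 298.15 K.

The barriers in electronic energy are 4.7 kcal/mol for the bromo member and 7.1 kcal/mol for the difluoromethyl member; the gap is 2.4 kcal/mol, and the lower barrier is the bromo member's.

The bromo member comes to a barrier of 5.5 kcal/mol in free energy, the difluoromethyl member to one of 7.7 kcal/mol: the bromo member has the lower barrier, by 2.2 kcal/mol.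

Between electronic energy and free energy the two barriers move by +0.8 kcal/mol (the bromo member) and +0.6 kcal/mol (the difluoromethyl member); the gap, the difluoromethyl member's barrier less the bromo member's, goes from +2.4 kcal/mol to +2.2 kcal/mol: a move of 0.2 kcal/mol.

Taking the counted pairs of the class together, 71 pairs of 53 reactions, the median size of a barrier's move is 0.6 kcal/mol, that of a gap's move 0.3 kcal/mol; 0.7 kcal/mol or less is the move of eight gaps in ten; of the 45 pairs whose gap is called in electronic energy, the order in free energy is the same in 36, the reverse in none and too close to call in 9; this pair is among those counted.

When a further pair of the class is taken up, the estimate of the gap in free energy is the gap in electronic energy, to within 0.7 kcal/mol in eight cases of ten; a barrier by itself moves by 0.6 kcal/mol in the median, at least twice as far as a gap (0.3 kcal/mol); none of these numbers says how accurate the harmonic treatment is.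

This pair's gap moves by 0.2 kcal/mol, within the allowance of 0.7 kcal/mol; the pair's order holds: the bromo member has the lower barrier in electronic energy and in free energy.

How often such an estimate holds was counted on some computed cases of the class; for further cases it may hold less often.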